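In `C[CH2:8][CH:2]=O` the aldehyde carbon C2 carries a doubly bonded oxygen and is joined to the methylene carbon C8, which bears a methyl group. In `O=C[CH2:6]O` the carbon C6 bears a hydroxyl group, a formyl group and the hydrogen H6. The reaction as drawn is `C[CH2:8][CH:2]=O.O=C[CH2:6]O>>O=C[CH:6](O)[CH:2]=O.C[CH3:8]`. Read from left to right, C2 gives up C8 and takes C6, while H6 moves from C6 to C8. Two bonds form, H6-C8 and C2-C6, and two break, C6-H6 and C2-C8. The products are `O=C[CH:6](O)[CH:2]=O`, in which C6 and C2 are joined, and `C[CH3:8]`. The reacting atoms C2, C8, H6 and C6 make up a ring of four atoms at the transition state.

The forecaster reasoned that a four-center exchange of this sort would be thermally disfavored. It argued that the in-plane orbitals of the breaking and forming bonds would overlap poorly at the same moment. Some relief might come from the hydroxyl and formyl groups on C6, expected to weaken the bond to H6. The carbonyl on C2 could accept some electron density as C2-C8 stretched. Breaking the carbon-carbon bond to the ethyl group should still be the costly part, and the forecaster judged the barrier from that balance. Hydrogen was thought to be far more mobile than a carbon fragment. The forecaster expected H6-C8 to form substantially before C2-C8 had broken. The transition state should be central, roughly midway between the two ends. The forecaster reasoned that the hydrogen motion and the carbon exchange would be coupled through one saddle. No hidden intermediate should intervene, and the path would run in a single stage.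

Two conventions apply to the numbers that come. What follows is electronic energy at B3LYP-D3(BJ)/def2-SVP in the gas phase wherever nothing else is named, with each barrier counted from the complex of the two partners. The bond orders are of Wiberg's kind, in the IAO basis.

The four bonds can now be followed from the reactant end, each with its length and bond order. At 1% of the stretch of the path in which the bonds change the electronic energy at B3LYP-D3(BJ)/def2-SVP in the gas phase is 20.2 kcal/mol above the complex of the two partners, with H6-C8 at 2.24 Å (bond order 0.00), C2-C6 at 2.57 Å (0.04), C6-H6 at 1.12 Å (0.79), C2-C8 at 1.53 Å (0.98). The next thing to locate is the saddle point. The transition state lies at 53% of the stretch of the path in which the bonds change. How high does it stand? The calculation places the saddle at a barrier of 78.7 kcal/mol in electronic energy above the complex of the two partners at B3LYP-D3(BJ)/def2-SVP in the gas phase. Beside it stands a barrier of 84.3 kcal/mol in electronic energy above the complex of the two partners at ωB97M-V/def2-TZVP//B3LYP-D3(BJ)/def2-SVP in the gas phase. On that height, the blind forecast of 70.0 kcal/mol for the barrier in electronic energy above the complex of the two partners at B3LYP-D3(BJ)/def2-SVP in the gas phase lies 8.7 kcal/mol under the calculated value. Concerning where the saddle sits, the blind forecast that the transition state would be central holds: judged by how far the bond changes have come, the transition state is central.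

Do the four bonds change together or one after the other? Among the bonds that break, C6-H6 reaches half of its change at 40% of the stretch of the path in which the bonds change, and C2-C8 reaches half of its change at 52% of that stretch. Among the bonds that form, H6-C8 reaches half of its change at 60% of that stretch, and C2-C6 reaches half of its change at 58% of that stretch. The saddle point itself allows a comparison of a different kind. At the transition state, C6-H6 is further along than C2-C8. C6-H6 is further along than C2-C6 at the transition state. The blind forecast that H6-C8 would change before C2-C8 along the path stays open: the calculation does not settle it. Regarding the number of stages, the forecast that the path would run in one stage holds: the path has a single stage.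

Beyond the saddle, the same four bonds are the thing to read once more, with their lengths and bond orders. At 97% of the stretch of the path in which the bonds change the electronic energy at B3LYP-D3(BJ)/def2-SVP in the gas phase is 31.8 kcal/mol above the complex of the two partners, with H6-C8 at 1.08 Å (bond order 0.87), C2-C6 at 1.66 Å (0.87), C6-H6 at 2.20 Å (0.00), C2-C8 at 2.38 Å (0.06). The point at 97% of that stretch is not the path's end: its energy stands 30.3 kcal/mol above the minimum at the product end of the path. The whole step carries a 1.5 kcal/mol reaction energy in electronic energy between the minima at the two ends of the path at B3LYP-D3(BJ)/def2-SVP in the gas phase.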